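`CCC/[C:2](=[N:5]\C)[O:3][c:4]1ccccc1>>CCC[C:2]([N:5](C)[c:4]1ccccc1)=[O:3]`

`C/[N:5]=[C:2](\CC#N)[O:3][c:4]1ccccc1>>C[N:5]([C:2](CC#N)=[O:3])[c:4]1ccccc1`

The two reactions drawn here belong to one class: read from left to right, each is a Chapman rearrangement.

Note to self: the one change between the two structures is the group on C2, a propyl chain in the propyl member and a cyanomethyl group, a methylene carrying a cyano group, in the cyanomethyl member. The rest is drawn alike. Each starting molecule is an imidate. C2 is bonded to O3, O3 carries a phenyl ring through its ring carbon C4, and C2 is double-bonded to N5, which bears a methyl group. In both reactions C4-N5 forms and C4-O3 breaks. C2-N5 drops to a single bond, and O3-C2 rises to a double bond. The changed group sits on C2, an atom that keeps the same neighbours on both sides of the arrow and is bonded to O3 and N5, the two atoms that trade the bond to C4. The bonds within the changed group stay as drawn. The products are tertiary amides: N5 carries the methyl group, the phenyl ring and C2, while C2 is a carbonyl carbon with O3 and keeps the propyl or cyanomethyl group.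

The numbers compared are barriers at B3LYP-D3(BJ)/def2-SVP in the gas phase; either member's barrier starts from the reactant at its lowest located minimum; two barriers that lie 1.0 kcal/mol or less apart count as too close to call; each structure is optimised at B3LYP-D3(BJ)/def2-SVP, and the harmonic frequencies are computed on it at the same level; zero-point-corrected means that the zero-point energy of the harmonic vibrations is added to the electronic energy.

The propyl member's barrier stands at 40.9 kcal/mol and the cyanomethyl member's at 42.5 kcal/mol in electronic energy; the propyl member's is the lower by 1.6 kcal/mol.

In the zero-point-corrected energy the calculation gives 39.0 kcal/mol for the propyl member and 40.6 kcal/mol for the cyanomethyl member: the propyl member has the lower one, by 1.6 kcal/mol.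

Going from electronic energy to the zero-point-corrected energy, the barrier of the propyl member moves by -1.9 kcal/mol, that of the cyanomethyl member by -1.9 kcal/mol: taken as the cyanomethyl member's barrier less the propyl member's, the gap is +1.6 kcal/mol before the change and after, no move to the tenth.

For the 178 pairs counted in this class, which 132 reactions make up, barriers move by 1.6 kcal/mol in the median, gaps by 0.2 kcal/mol, each taken without its sign; in eight of ten pairs the gap moves by 0.3 kcal/mol at most; of the 99 pairs whose gap is called in electronic energy, the order is kept in the zero-point-corrected energy by 86, turned round by none and too close to call for 13; this pair is among those counted.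

For a further pair of this class, take the gap in electronic energy as the estimate of the gap in the zero-point-corrected energy, usually to within 0.3 kcal/mol; a single barrier is another matter: its median move, 1.6 kcal/mol, is at least twice the gap's, 0.2 kcal/mol; what is counted is how the change of the kind of energy carries through a pair, not the error of the harmonic treatment.

This pair's own move of the gap, 0.0 kcal/mol, lies within the 0.3 kcal/mol of eight in ten; the order of the two holds, with the propyl member the lower in electronic energy as in the zero-point-corrected energy.

How often such an estimate holds was counted on some computed cases of the class; for further cases it may hold less often.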